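`O=C[C@H]1[C@H](Cl)[C@@H:7]2[CH:1]=[CH:8][C@H:2]1[C:5](=O)[O:3]2`

Start with what you can read off the drawing. C7 carries the ring oxygen O3, and one neighbour of C7 bears the chlorine. C2 carries the carbonyl carbon C5, and one neighbour of C2 bears the aldehyde group. Between C7 and C2 runs the double bond C8-C1. C5 and O3 are joined to each other, so they form a bridge across the carbon ring. Here is the step as drawn: `O=C[C@H]1[C@H](Cl)[C@@H:7]2[CH:1]=[CH:8][C@H:2]1[C:5](=O)[O:3]2>>O=[C:5]=[O:3].O=C[C@H]1[C@H](Cl)[CH:7]=[CH:1][CH:8]=[CH:2]1`. As drawn, from left to right, this step is a retro-Diels-Alder loss of carbon dioxide from the bicyclic adduct of a 2-pyrone and an alkene.

Which bonds must change? As drawn, C2-C5 and C7-O3 break. C8-C1 drops to a single bond, while C1-C7 and C2-C8 rise to double bonds, and O3-C5 rises to a double bond.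

What would you expect from these structures alone? The forecaster pictured a single motion in which both bonds go, with one transition state and no intermediate between. The forecaster reasoned that the two bonds would differ. As C7-O3 stretched, O3 should lean on the carbonyl group toward a carboxylate-like form, and C7 should build allylic character with C8-C1. C2-C5 was expected to give way only once the oxygen end had largely come off. So C7-O3 should run ahead and C2-C5 should follow. The forecaster argued that a conjugated diene and a very stable small molecule would make the step downhill, so the transition state should lie roughly midway. The height should come from the cost of stretching two bonds at once, set against those same gains.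

Now to the calculation. Here the level is B3LYP-D3(BJ)/def2-SVP in the gas phase, energies are told in electronic energy and a barrier is measured from the minimum at the reactant end of the path, save where something else is named. By bond order is meant the Wiberg bond order in the IAO basis.

Take the two bonds C2-C5 and C7-O3 on the climb: once 50% of the stretch of the path in which the bonds change lies behind, the electronic energy at B3LYP-D3(BJ)/def2-SVP in the gas phase has come to 31.4 kcal/mol above the minimum at the reactant end of the path; C2-C5 measures 1.76 Å (bond order 0.62), C7-O3 measures 2.18 Å (0.28).

Where does the transition state lie? The transition state comes at 52% of the stretch of the path in which the bonds change. The blind forecast that the transition state would be central holds: early or late is judged here by the bond orders: on average the two breaking bonds have come 53% of their way at the transition state (early under 40%, late over 60%), which makes it central; the place on the way, in per cent of the stretch, is a second measure.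

How high is the top of this climb? The calculation gives a barrier of 38.7 kcal/mol in electronic energy above the minimum at the reactant end of the path at ωB97M-V/def2-TZVP//B3LYP-D3(BJ)/def2-SVP in the gas phase. Beside it stands a barrier of 31.5 kcal/mol in electronic energy above the minimum at the reactant end of the path at B3LYP-D3(BJ)/def2-SVP in the gas phase. The blind forecast of 31.0 kcal/mol for the barrier in electronic energy above the minimum at the reactant end of the path at B3LYP-D3(BJ)/def2-SVP in the gas phase turned out 0.5 kcal/mol too low, which counts as a hit.

Do the two bonds change together or one after the other? The blind forecast that C7-O3 would change before C2-C5 along the path holds: along the path C2-C5 lags behind C7-O3. In the calculation, C7-O3 has made half of its change by 38% of the stretch of the path in which the bonds change. Then C2-C5 has made half of its change by 60% of that stretch. The blind forecast that the path would run in one stage holds: along the path the bonds change in one stage.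

Look once again at C2-C5 and C7-O3: once 96% of the stretch of the path in which the bonds change lies behind, the electronic energy at B3LYP-D3(BJ)/def2-SVP in the gas phase has come to 12.0 kcal/mol above the minimum at the reactant end of the path; C2-C5 measures 2.34 Å (bond order 0.10), C7-O3 measures 2.46 Å (0.02). The point at 96% of that stretch is not the path's end: its energy stands 21.3 kcal/mol above the minimum at the product end of the path. For the whole step, the calculation finds a -9.3 kcal/mol reaction energy in electronic energy between the minima at the two ends of the path at B3LYP-D3(BJ)/def2-SVP in the gas phase.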